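`Br[C:8]#[N+:7][O-:1].C/[CH:9]=[CH:3]\c1ccccc1Cl`

Five atoms make up the ring in which the bonds change: O1, N7 and C8 come from one partner, C3 and C9 from the other. The reaction as drawn is `Br[C:8]#[N+:7][O-:1].C/[CH:9]=[CH:3]\c1ccccc1Cl>>C[C@H:9]1[O:1][N:7]=[C:8](Br)[C@H:3]1c1ccccc1Cl`. The step drawn here, read from left to right, is a 1,3-dipolar cycloaddition of a nitrile oxide to an alkene. One partner, `[O-:1][N+:7]#[C:8]Br`, has C8 carrying the bromine atom and drawn with a triple bond to N7; N7 bears a formal positive charge and O1, bonded to N7, a formal negative charge. In the other, `C/[CH:9]=[CH:3]\c1ccccc1Cl`, a double bond joins C3 and C9; C9 carries the methyl group, C3 carries a benzene ring with a chlorine atom on the ring carbon next to the point of attachment, and the two substituents are drawn on the same side of the double bond. Two new bonds have to form: C8-C3 and O1-C9. In `C[C@H:9]1[O:1][N:7]=[C:8](Br)[C@H:3]1c1ccccc1Cl` they close the ring, with O1 bonded to N7 and C9, N7 drawn with a double bond to C8, and C8 still bearing the bromine atom. C3-C9 drops to a single bond. C9 keeps the methyl group, and C3 keeps the chlorinated benzene ring. The bromine atom, the methyl group and the chlorinated benzene ring all stand outside this ring as substituents.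

The energies and bond orders along this path need their conventions. What follows is electronic energy at B3LYP-D3(BJ)/def2-SVP in the gas phase, with each barrier counted from the complex of the two partners, wherever nothing else is named. Bond orders are Wiberg bond orders in the IAO basis. The path runs in one stage. The pairs to watch are C8 with C3 and O1 with C9. Once 1% of the stretch of the path in which the bonds change lies behind, the electronic energy at B3LYP-D3(BJ)/def2-SVP in the gas phase has come to 8.3 kcal/mol above the complex of the two partners; C8-C3 measures 2.59 Å (bond order 0.05), O1-C9 measures 2.63 Å (0.05). Where does the transition state lie? The transition state lies at 29% of the stretch of the path in which the bonds change. How high does it stand? The calculation gives a 13.0 kcal/mol barrier at B3LYP-D3(BJ)/def2-SVP in the gas phase, in electronic energy, above the complex of the two partners, set beside a 15.6 kcal/mol barrier at ωB97M-V/def2-TZVP//B3LYP-D3(BJ)/def2-SVP in the gas phase, in electronic energy, above the complex of the two partners. How far have the two forming bonds changed by that point? The two forming bonds have made 24% of their change in bond order at the transition state, on average: by that measure (under 40% early, over 60% late) it is early; where it lies on the way, in per cent of the stretch, is another measure. The next look goes again to C8 and C3, and to O1 and C9. Once 52% of the stretch of the path in which the bonds change lies behind, the electronic energy at B3LYP-D3(BJ)/def2-SVP in the gas phase has come to 6.2 kcal/mol above the complex of the two partners; C8-C3 measures 1.97 Å (bond order 0.59), O1-C9 measures 2.15 Å (0.44). At 52% of that stretch the path is not yet at its end: the energy there lies 50.3 kcal/mol above the minimum at the product end of the path. The step comes to a -44.1 kcal/mol reaction energy at B3LYP-D3(BJ)/def2-SVP in the gas phase, in electronic energy, between the minima at the two ends of the path. With the geometries unchanged, a better level, ωB97M-V/def2-TZVP, gives this step a reaction energy of -53.9 kcal/mol.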